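`C[C+]([CH:4]=[CH2:2])/[CH:1]=[CH:8]/C(F)(F)F`

How high is the barrier of this ring closure, and how does the quoted number depend on its starting point and on the level of theory?

The open-chain cation has a methyl group on its formally charged central carbon, which is not labelled and is bonded to both C1 and C4. Two unsaturated arms leave that carbon. In one arm, C1 is double-bonded to C8, and C8 bears a trifluoromethyl group and one hydrogen. In the other arm, C4 is double-bonded to C2, a methylene end. The reaction as drawn is `C[C+]([CH:4]=[CH2:2])/[CH:1]=[CH:8]/C(F)(F)F>>CC1=[CH:1][C@H:8](C(F)(F)F)[CH2:2][CH+:4]1`. C2-C8 forms and joins the two arm ends. C2-C4 drops to a single bond, and so does C1-C8. The product holds a ring of five carbon atoms. In that ring, the methyl-bearing carbon is double-bonded to C1, the formal charge stands on C4, and C8 keeps its trifluoromethyl group as a drawn stereocentre.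

As drawn, from left to right, this step is a 4 pi electrocyclic ring closure of a pentadienyl cation.

Three questions remain open. How high is the saddle point? From which minimum is that height counted? What do other levels give on the same geometries?

Unless something else is named, an energy here is an electronic energy at ωB97M-V/def2-TZVP on geometries from B3LYP-D3(BJ)/def2-SVP in the gas phase, and a barrier is counted from the reactant at its lowest located minimum. The ring closure has a barrier of 7.7 kcal/mol in electronic energy above the reactant at its lowest located minimum at ωB97M-V/def2-TZVP//B3LYP-D3(BJ)/def2-SVP in the gas phase.

This step starts from one molecule, and its path begins at a minimum of its own. Counted from there, the step has a barrier of 7.7 kcal/mol in electronic energy above the minimum at the reactant end of the path at ωB97M-V/def2-TZVP//B3LYP-D3(BJ)/def2-SVP in the gas phase.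

Now the level of theory. On the geometries optimised at B3LYP-D3(BJ)/def2-SVP, the saddle point's and those of the minima on both sides, the barrier in electronic energy above the reactant at its lowest located minimum in the gas phase comes to 10.1 kcal/mol at B3LYP-D3(BJ)/def2-SVP, 8.5 kcal/mol at M06-2X/6-311+G(d,p), 9.1 kcal/mol at ωB97X-D/def2-TZVP and 7.7 kcal/mol at ωB97M-V/def2-TZVP. Set against the level of the geometries, going from B3LYP-D3(BJ)/def2-SVP to M06-2X/6-311+G(d,p)//B3LYP-D3(BJ)/def2-SVP, in electronic energy in the gas phase, lowers the barrier, counted from the reactant at its lowest located minimum, by 1.6 kcal/mol. In the second comparison, going from B3LYP-D3(BJ)/def2-SVP to ωB97X-D/def2-TZVP//B3LYP-D3(BJ)/def2-SVP, in electronic energy in the gas phase, moves the barrier, counted from the reactant at its lowest located minimum, by 1.0 kcal/mol, which counts as about the same.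

Where does the step lead? The closure has a -19.0 kcal/mol reaction energy in electronic energy between the minima at the two ends of the path at B3LYP-D3(BJ)/def2-SVP in the gas phase. It also has a -22.3 kcal/mol reaction energy in electronic energy between the minima at the two ends of the path at ωB97M-V/def2-TZVP//B3LYP-D3(BJ)/def2-SVP in the gas phase.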